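`[c:10]1(c[nH][cH:1][c:2]1-[c:3]1[c:4]2c(c(Cl)c[cH:8]1)ccc[cH:5]2)[C@H:9](c1ccc(cc1Cl)Cl)n1ccnc1`

I start with the rings: a pyrrole and a chlorinated naphthalene, joined through C2 of the pyrrole and C3 of the naphthalene. A branched carbon on C10 holds H9, an imidazole ring and a dichlorophenyl ring. I draw it.

`[c:10]1(c[nH][cH:1][c:2]1-[c:3]1[c:4]2c(c(Cl)c[cH:8]1)ccc[cH:5]2)[C@H:9](c1ccc(cc1Cl)Cl)n1ccnc1`

The moving part is C2-C3. I turn that bond in my head. The motion is a biaryl-type turn through the plane. Now I read the neighbours. Next to the axis, C10 bears a branched alkyl carbon, C1 bears a hydrogen, C4 belongs to a fused ring and C8 bears a hydrogen. Both geometries and energies are those of OrbMol v2 (a neural network potential). I follow the atoms through the turn. In the flat form C10 lines up with C8, and C1 with C4. A second flat form, C10 beside C4, was left out.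

The forecaster saw the drawing and the motion, and no figure. It reasoned that each edge of the passage carried its own contact: H1 ran into the peri hydrogen H5 on one side, while the bulky branched carbon on C10 faced C8 and H8 on the other. It judged this the easier passage, because the bulky group met a plain ortho hydrogen and not the peri hydrogen, and it took the outward splay of the five-membered ring to widen both gaps, which kept the barrier well below that of an ortho-substituted phenyl naphthalene. In the crossing, it pictured the branched carbon turning H9 toward H8, with the dichlorophenyl and imidazole rings above and below the plane. It expected C2-C3 to stretch, the exocyclic angles to open and the rings to bend a little, absorbing much of the strain, though the hydrogen contacts stayed and the conjugation gained was small. At the start, it reasoned, the peri hydrogen and the bulky neighbour pushed the rings far from coplanar but short of perpendicular, with some residual conjugation and contact between the aryl groups playing a part.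

Now the calculation. The potential approximates ωB97M-V in def2-TZVPD. I take the energies first. The zero is the starting form, with gas-phase electronic energy. The calculation returns a barrier of 13.7 kcal/mol. The barrier rests on a single starting conformer. On the barrier the forecaster named 11.0 kcal/mol, which is 2.7 kcal/mol too low. The end lies at 0.1 kcal/mol against the start, which counts as level.

Next I turn to the shape. The angle between the two ring planes goes from about 65° at the start to 6° at the transition state and to about 70° at the end. For the twist at the start the forecast came to 70°, about 5° too wide. At the transition state the dihedral angle C10-C2-C3-C4 comes to 170°. Then I check the hydrogens the forecaster watched. At the saddle point, where C10 meets C8, H9···H8 is down to 1.86 Å. Where C1 passes C4, H1···H5 closes to 1.73 Å in the transition state. Last come the atoms at the joint. The angle C2-C3-C8 is 120° at the start, 119° at the saddle point and 119° at the end. At the start C2-C3 is 1.48 Å, at the transition state 1.49 Å, at the end 1.48 Å.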